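Study note on one step, as drawn: `CC[N:3]=[N+:5]=[N-:8].C1COC([C:6]#[N:4])O1>>CC[n:3]1[n:5][n:8][n:4][c:6]1C1OCCO1`.

As drawn, from left to right, this step is a 1,3-dipolar cycloaddition of an organic azide to a cyano group.

On the azide, an ethyl group sits on N3, and the chain runs on from there through N5 to N8. N5 carries the formal plus charge and N8 the formal minus charge. In the other molecule, C6 is the carbon of the cyano group and N4 is its terminal nitrogen. C6 is attached to a carbon of a ring of five atoms; that ring carbon bears one hydrogen and both ring oxygens, and two methylene carbons complete the ring. Two bonds form: N3-C6 joins the ethyl-bearing nitrogen to the cyano carbon, and N8-N4 joins the terminal azide nitrogen to the cyano nitrogen. The product has a new ring of four nitrogens and one carbon. C6-N4, a triple bond in the reactant, is now a ring bond, and N3-N5 and N5-N8, drawn double in the azide, are ring bonds too. Neither N5 nor N8 carries a formal charge in the product.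

The level is B3LYP-D3(BJ)/def2-SVP throughout, and the kind of energy is electronic; no structure was relaxed in a solvent model: each such model acts on the gas-phase geometries as they are; as its zero a barrier has the separated molecules.

For this step a barrier of 16.1 kcal/mol in a conductor-like polarizable continuum model of acetonitrile stands beside one of 14.8 kcal/mol in the SMD (solvation model based on density) continuum model of acetonitrile; the shift with the change of model is -1.3 kcal/mol.

In the class as counted, 31 steps, the median of the shifts is -1.6 kcal/mol, and -1.9 kcal/mol to -1.2 kcal/mol is the span of eight in ten; this step does not belong to those counted and lies within that span.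

Where a further step of this class comes in, take 1.6 kcal/mol off its barrier in the conductor-like model of acetonitrile to estimate the one in the SMD model of acetonitrile; the margin that goes with the estimate is 0.4 kcal/mol, the span's greatest distance from the median; the margin is on the shift alone, not on how true either model is.

Carried out on this step, the rule gives 16.1 kcal/mol less 1.6 kcal/mol, that is 14.5 kcal/mol, while the SMD model of acetonitrile gives 14.8 kcal/mol, so that 0.3 kcal/mol lies between the two, inside the margin; had nothing been taken off, 1.3 kcal/mol would lie between the two.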